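To the forecaster, the first thought on seeing these structures was of a linear dipole facing a terminal alkyne: `Cl[C:9]#[N+:4][N-:8]c1ccccc1.N#Cc1cccc([C:7]#[CH:1])c1>>N#Cc1cccc(-[c:7]2[c:9](Cl)[n:4][n:8](-c3ccccc3)[cH:1]2)c1`. The step drawn here, read from left to right, is a 1,3-dipolar cycloaddition of a nitrile imine to an alkyne. Partner A is `Cl[C:9]#[N+:4][N-:8]c1ccccc1`, which bears N4, N8 and C9, and partner B is `[CH:1]#[C:7]c1cccc(C#N)c1`, which bears C1 and C7.

What can be read from the drawing alone? C9 carries chlorine and N8 carries the phenyl group. C7 carries the aryl ring with its cyano group, while C1 carries hydrogen. C9-C7 and N8-C1 are the two bonds that form, and they close a five-membered ring of C9, N4, N8, C1 and C7.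

What else has to be known? Three things: the height of the barrier, the two distances at the saddle point, and the place of that saddle point on the path. A forecast can be made for each from the structures.

The forecaster expected the pairing of C9 with the aryl-bearing C7 to cost a little in barrier. The forecaster argued that the cyano group would draw density from the triple bond and keep the step facile. On the distances, the forecaster reasoned that C9 would be the more reactive end of the dipole, so C9-C7 should be the shorter of the two. The forecaster judged that the lone pair on N8 would be spread into the phenyl ring, and that N8-C1 would stay noticeably longer. The forecaster expected an exothermic ring closure, so the transition state should come early on the path.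

Now the calculation, and first a check on the kind of path under discussion. The transition state carries a single imaginary frequency of 275i cm-1. Along the path the bonds change in one stage. Which atoms move in that mode? C9-C7 makes up 63% of the stretching of the two forming bonds in the imaginary mode, and N8-C1 makes up 37% of the stretching of the two forming bonds in the imaginary mode.

How high is the climb? Barriers are counted from the complex of the two partners; unless something else is named they are given in electronic energy, in the gas phase, at ωB97M-V/def2-TZVP//B3LYP-D3(BJ)/def2-SVP. The calculation gives a 10.9 kcal/mol barrier in electronic energy above the complex of the two partners at ωB97M-V/def2-TZVP//B3LYP-D3(BJ)/def2-SVP in the gas phase. The blind forecast of 14.0 kcal/mol for the barrier in electronic energy above the complex of the two partners at ωB97M-V/def2-TZVP//B3LYP-D3(BJ)/def2-SVP in the gas phase came out 3.1 kcal/mol too high.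

What do the two molecules pay to take on their shapes at that point? The electronic distortion energy of partner A at B3LYP-D3(BJ)/def2-SVP in the gas phase, 7.9 kcal/mol, is larger than that of partner B, 4.6 kcal/mol. Set beside these costs stands an electronic interaction energy of -11.4 kcal/mol between the two distorted partners at the transition state at B3LYP-D3(BJ)/def2-SVP in the gas phase. And what does the whole step deliver? It comes with a reaction energy in electronic energy between the minima at the two ends of the path at ωB97M-V/def2-TZVP//B3LYP-D3(BJ)/def2-SVP in the gas phase that comes to -110.3 kcal/mol.

Where do the atoms stand at the saddle point? The optimised structure has a C9-C7 distance of 2.38 Å at the transition state. The forecast of 2.22 Å for C9-C7 came out 0.16 Å too short. At the second new bond it has an N8-C1 distance of 2.42 Å. The forecast of 2.42 Å for N8-C1 came out exactly right, which counts as a hit. What are these distances to be measured against? The path ends with a C9-C7 distance of 1.43 Å at the product end of the path and an N8-C1 distance of 1.36 Å.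

Distances alone leave the question of position open, so electrons have to be counted as well. The charges are IAO charges and the bond orders are of Wiberg's kind, in the IAO basis, at B3LYP-D3(BJ)/def2-SVP. The bonds inherited from the two partners stand at N4-N8 with a bond order of 1.43 at the transition state, C9-N4 with a bond order of 2.00 and C7-C1 with a bond order of 2.61. For the new bonds, the bond order of C9-C7 at the transition state, 0.18, and that of N8-C1, 0.18, are about the same. How much charge has crossed between the partners? Partner A has given up 0.03 e of charge at the transition state, and partner B has taken up 0.03 e of charge at the transition state.

How far, then, have the new bonds come? C9-C7 has covered 15% of the way to its product bond order at the transition state, and N8-C1 has covered 14% of the way to its product bond order. On average the two forming bonds stand at 14% of their change in bond order. The blind forecast that the transition state would be early holds: this is an early transition state.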